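`C[C:3](=[CH:2]/N)/[C:1](N)=[CH:6]/O`

Notes to self, bonds to begin with. C6-C2 forms. That is the only new bond. C1-C6 drops to a single bond, C3-C2 drops to a single bond, and C1-C3 rises to a double bond. Nothing breaks outright.

The labelled reaction is `C[C:3](=[CH:2]/N)/[C:1](N)=[CH:6]/O>>C[C:3]1=[C:1](N)[CH:6](O)[CH:2]1N`. The reactant `C[C:3](=[CH:2]/N)/[C:1](N)=[CH:6]/O` is an open chain of four labelled carbons: C2 and C6 are the two ends, C3 and C1 the two inner atoms. C2 carries an amino group, C6 a hydroxyl group, C3 a methyl group and C1 the second amino group. The product `C[C:3]1=[C:1](N)[CH:6](O)[CH:2]1N` has the same four carbons in a ring, with its one double bond now between the two inner atoms. At the saddle point the reacting atoms form a ring of four atoms: C2, C3, C1 and C6.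

The geometries, meaning the saddle point and the minima on both sides, were optimised at B3LYP-D3(BJ)/def2-SVP in the gas phase. The other levels are single points on those geometries.

Questions to keep open while reading on. How high is the climb to the saddle point at the geometry's own level? Where does the ring land in energy against the open chain? How much does each number move when the level is changed?

Convention to fix ahead of any energy: barriers are counted from the minimum at the reactant end of the path; unless something else is named they are given in electronic energy, in the gas phase, at B3LYP-D3(BJ)/def2-SVP.

For the ring closure the calculation gives a barrier of 39.2 kcal/mol in electronic energy above the minimum at the reactant end of the path at B3LYP-D3(BJ)/def2-SVP in the gas phase. For the two ends of the path it gives an 8.2 kcal/mol reaction energy in electronic energy between the minima at the two ends of the path at B3LYP-D3(BJ)/def2-SVP in the gas phase.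

Next level. Here the calculation gives a barrier of 42.6 kcal/mol in electronic energy above the minimum at the reactant end of the path at M06-2X/def2-TZVP//B3LYP-D3(BJ)/def2-SVP in the gas phase. As for the shift, going from B3LYP-D3(BJ)/def2-SVP to M06-2X/def2-TZVP//B3LYP-D3(BJ)/def2-SVP, in electronic energy in the gas phase, raises the barrier, counted from the minimum at the reactant end of the path, by 3.4 kcal/mol. Between the ends of the path the calculation gives a 6.9 kcal/mol reaction energy in electronic energy between the minima at the two ends of the path at M06-2X/def2-TZVP//B3LYP-D3(BJ)/def2-SVP in the gas phase.

Third level. For the same ring closure the calculation gives a barrier of 41.0 kcal/mol in electronic energy above the minimum at the reactant end of the path at ωB97M-V/def2-TZVP//B3LYP-D3(BJ)/def2-SVP in the gas phase. As for the shift here, going from B3LYP-D3(BJ)/def2-SVP to ωB97M-V/def2-TZVP//B3LYP-D3(BJ)/def2-SVP, in electronic energy in the gas phase, raises the barrier, counted from the minimum at the reactant end of the path, by 1.9 kcal/mol. Open chain against ring, the calculation gives a 4.9 kcal/mol reaction energy in electronic energy between the minima at the two ends of the path at ωB97M-V/def2-TZVP//B3LYP-D3(BJ)/def2-SVP in the gas phase.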